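A: Start with the drawing. The step as drawn is `C[C@H:2]1[C:8](=[O:3])[CH2:4][CH:1]=[C:5]1Cc1ccccc1>>C/[CH:2]=[C:5](/Cc1ccccc1)[CH:1]=[CH2:4].[C-:8]#[O+:3]`. The reactant has a five-membered ring with a ketone at C8, whose oxygen is O3. On one side of C8 stands C2, which bears a methyl group. On the other side stands C4, a methylene. C5 is joined to C2, is double-bonded to C1 and bears a benzyl group. The phenyl ring of that benzyl group carries none of the changing bonds.

B: Which bonds change between the two ends?

A: C2-C8 breaks and C4-C8 breaks, and C8 leaves with O3 as carbon monoxide. C2-C5 rises to a double bond, C1-C4 rises to a double bond, C8-O3 rises to a triple bond, and C5-C1 drops to a single bond. The diene keeps the methyl group on C2 and the benzyl group on C5. As drawn, from left to right, this step is a cheletropic loss of carbon monoxide from a cyclic ketone to a diene.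

B: So how high is the saddle point? How far does that number differ from level to level? And where was the saddle point found?

A: The saddle point and the minima on both sides were optimised at B3LYP-D3(BJ)/def2-SVP, and every other level is a single point on those geometries. Energies are given in electronic energy at B3LYP-D3(BJ)/def2-SVP in the gas phase, unless something else is named, and a barrier is counted from the reactant at its lowest located minimum. The geometry's own level gives a barrier of 57.4 kcal/mol in electronic energy above the reactant at its lowest located minimum at B3LYP-D3(BJ)/def2-SVP in the gas phase.

B: And the single points?

A: One gives a barrier of 59.9 kcal/mol in electronic energy above the reactant at its lowest located minimum at M06-2X/6-31G(d)//B3LYP-D3(BJ)/def2-SVP in the gas phase. Next comes a barrier of 58.4 kcal/mol in electronic energy above the reactant at its lowest located minimum at M06-2X/6-311+G(d,p)//B3LYP-D3(BJ)/def2-SVP in the gas phase. The third single point gives a barrier of 67.0 kcal/mol in electronic energy above the reactant at its lowest located minimum at ωB97X-D/def2-SVP//B3LYP-D3(BJ)/def2-SVP in the gas phase.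

B: Now the two ends of the step. What does each level give for the reaction energy?

A: The geometry's own level gives a 30.8 kcal/mol reaction energy in electronic energy between the separate, relaxed molecules of the two sides at B3LYP-D3(BJ)/def2-SVP in the gas phase. The single points give a 30.0 kcal/mol reaction energy in electronic energy between the separate, relaxed molecules of the two sides at M06-2X/6-31G(d)//B3LYP-D3(BJ)/def2-SVP in the gas phase, then a 26.1 kcal/mol reaction energy in electronic energy between the separate, relaxed molecules of the two sides at M06-2X/6-311+G(d,p)//B3LYP-D3(BJ)/def2-SVP in the gas phase, then a 35.8 kcal/mol reaction energy in electronic energy between the separate, relaxed molecules of the two sides at ωB97X-D/def2-SVP//B3LYP-D3(BJ)/def2-SVP in the gas phase.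

B: Back to the barrier. What separates each single point from the geometry's own level, taken in the same sequence?

A: Going from B3LYP-D3(BJ)/def2-SVP to M06-2X/6-31G(d)//B3LYP-D3(BJ)/def2-SVP, in electronic energy in the gas phase, raises the barrier, counted from the reactant at its lowest located minimum, by 2.5 kcal/mol.

B: The second single point?

A: Going from B3LYP-D3(BJ)/def2-SVP to M06-2X/6-311+G(d,p)//B3LYP-D3(BJ)/def2-SVP, in electronic energy in the gas phase, moves the barrier, counted from the reactant at its lowest located minimum, by 1.0 kcal/mol, which counts as about the same.

B: And the third?

A: Going from B3LYP-D3(BJ)/def2-SVP to ωB97X-D/def2-SVP//B3LYP-D3(BJ)/def2-SVP, in electronic energy in the gas phase, raises the barrier, counted from the reactant at its lowest located minimum, by 9.6 kcal/mol.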